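`O=[S:5]1(=O)[CH2:4][C:6](c2cc(F)cc(F)c2)=[C:8](C(F)(F)F)[CH2:1]1`

Look at the ring before you look at anything else. S5 carries two oxygens and has a methylene carbon on either side, C4 and C1. Next to C4 stands C6, which bears the difluorophenyl group. Next to C1 stands C8, which bears the trifluoromethyl group. C6 and C8 share the ring's double bond. Count the atoms and you have a five-membered ring. So each sulfur-carbon bond has a different substituted carbon one atom away.

Here is the step as drawn: `O=[S:5]1(=O)[CH2:4][C:6](c2cc(F)cc(F)c2)=[C:8](C(F)(F)F)[CH2:1]1>>O=[S:5]=O.Fc1cc(F)cc([C:6](=[CH2:4])[C:8](C(F)(F)F)=[CH2:1])c1`. What do you read off it? Two bonds break, C4-S5 and C1-S5. C4-C6 and C8-C1 each rise to a double bond, and C6-C8 drops to a single bond.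

As drawn, from left to right, this step is a cheletropic loss of sulfur dioxide from a 3-sulfolene to a diene.

How high is the barrier for this step? How far does that number differ from one level to the next? And what separates the two sides in energy?

Where do the structures come from? The saddle point and the minima on both sides were optimised at B3LYP-D3(BJ)/def2-SVP, and every other level you meet here is a single point on those geometries. One convention before any energy: barriers are counted from the reactant at its lowest located minimum; unless something else is named they are given in electronic energy, in the gas phase, at B3LYP-D3(BJ)/def2-SVP.

Our starting number is a 19.8 kcal/mol barrier in electronic energy above the reactant at its lowest located minimum at B3LYP-D3(BJ)/def2-SVP in the gas phase. Now take the other levels one at a time. Stay with that basis set, and the calculation gives a 20.7 kcal/mol barrier in electronic energy above the reactant at its lowest located minimum at B3LYP/def2-SVP//B3LYP-D3(BJ)/def2-SVP in the gas phase. Turn to a second basis set, and you have a 23.3 kcal/mol barrier in electronic energy above the reactant at its lowest located minimum at B3LYP-D3(BJ)/6-31G(d)//B3LYP-D3(BJ)/def2-SVP in the gas phase. With a third basis set comes a 26.1 kcal/mol barrier in electronic energy above the reactant at its lowest located minimum at B3LYP-D3(BJ)/def2-TZVP//B3LYP-D3(BJ)/def2-SVP in the gas phase. Last stands a level with its own functional and its own basis set, at a 27.9 kcal/mol barrier in electronic energy above the reactant at its lowest located minimum at M06-2X/6-311+G(d,p)//B3LYP-D3(BJ)/def2-SVP in the gas phase.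

Now for the two ends of the step, the ring on one side and the sulfur dioxide and diene on the other. What lies between them? You begin again from the geometry's own level, with a reaction energy in electronic energy between the separate, relaxed molecules of the two sides at B3LYP-D3(BJ)/def2-SVP in the gas phase that comes to 7.2 kcal/mol. Next in the same order comes a reaction energy in electronic energy between the separate, relaxed molecules of the two sides at B3LYP/def2-SVP//B3LYP-D3(BJ)/def2-SVP in the gas phase that comes to 0.5 kcal/mol. Then you have a reaction energy in electronic energy between the separate, relaxed molecules of the two sides at B3LYP-D3(BJ)/6-31G(d)//B3LYP-D3(BJ)/def2-SVP in the gas phase that comes to 11.0 kcal/mol. The third basis set brings a reaction energy in electronic energy between the separate, relaxed molecules of the two sides at B3LYP-D3(BJ)/def2-TZVP//B3LYP-D3(BJ)/def2-SVP in the gas phase that comes to 11.9 kcal/mol. The series closes with a reaction energy in electronic energy between the separate, relaxed molecules of the two sides at M06-2X/6-311+G(d,p)//B3LYP-D3(BJ)/def2-SVP in the gas phase that comes to 10.6 kcal/mol.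

Back to the barrier, then. How far does each level stand from the geometry's own, and in which direction? Start with the shared basis set: set against B3LYP-D3(BJ)/def2-SVP, B3LYP/def2-SVP//B3LYP-D3(BJ)/def2-SVP moves the barrier, counted from the reactant at its lowest located minimum, by 0.9 kcal/mol, which counts as about the same, both in electronic energy in the gas phase. For the second basis set, set against B3LYP-D3(BJ)/def2-SVP, B3LYP-D3(BJ)/6-31G(d)//B3LYP-D3(BJ)/def2-SVP raises the barrier, counted from the reactant at its lowest located minimum, by 3.5 kcal/mol, both in electronic energy in the gas phase. For the third, set against B3LYP-D3(BJ)/def2-SVP, B3LYP-D3(BJ)/def2-TZVP//B3LYP-D3(BJ)/def2-SVP raises the barrier, counted from the reactant at its lowest located minimum, by 6.3 kcal/mol, both in electronic energy in the gas phase. And for the final level, set against B3LYP-D3(BJ)/def2-SVP, M06-2X/6-311+G(d,p)//B3LYP-D3(BJ)/def2-SVP raises the barrier, counted from the reactant at its lowest located minimum, by 8.1 kcal/mol, both in electronic energy in the gas phase.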